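`c1ccc([C:6]#[N+:7][S-:2])cc1.OC[C:4]#[CH:8]>>OC[c:4]1[c:6](-c2ccccc2)[n:7][s:2][cH:8]1`

`Fc1ccccc1[C:6]#[N+:7][S-:2].OC[C:4]#[CH:8]>>OC[c:4]1[c:6](-c2ccccc2F)[n:7][s:2][cH:8]1`

The pair shown is made of two reactions of a single class: each time, from left to right as drawn, a 1,3-dipolar cycloaddition of a nitrile sulfide to an alkyne.

Both reactions share one partner on the left-hand side, the terminal alkyne whose C4 carries a hydroxymethyl group and whose C8 carries a hydrogen. Both also share the nitrile sulfide unit of the other partner, a chain of C6, N7 and S2 with a formal positive charge on N7 and a formal negative charge on S2. On the right-hand side of each reaction stands one neutral molecule, built on a five-membered ring that contains sulfur and nitrogen. The phenyl member and the 2-fluorophenyl member have the same two new bonds, C6-C4 and S2-C8, which join the partners and close that ring. Gone from the right-hand side are the C6-N7 triple bond and the C4-C8 triple bond; each of these atom pairs remains bonded, now within the ring, and the formal charges on N7 and S2 are gone as well. The one group that is changed is the substituent on C6: a phenyl group in the phenyl member, a 2-fluorophenyl group in the 2-fluorophenyl member. On both sides it stands directly on C6, an atom whose bonds change. The fluorine lies further off, on the ring carbon adjacent to the one attached to C6.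

Which member has the lower, that is the more negative, reaction energy is said only for differences above 1.0 kcal/mol; gas phase and electronic energy are common to the four reaction energies; a reaction energy is, for both members, the difference between the separate, relaxed molecules of the two sides, left-hand side subtracted from right-hand side; the four numbers rest on the structures optimised at B3LYP-D3(BJ)/def2-SVP.

The phenyl member has a reaction energy of -81.7 kcal/mol at B3LYP-D3(BJ)/def2-SVP, the 2-fluorophenyl member one of -81.8 kcal/mol: a difference of 0.1 kcal/mol, too close to call.

Taken at ωB97M-V/def2-TZVP, the reaction energy is -86.9 kcal/mol in the phenyl member's case and -88.4 kcal/mol in the 2-fluorophenyl member's: a difference of 1.5 kcal/mol, and the 2-fluorophenyl member lies lower.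

The difference, the 2-fluorophenyl member's reaction energy less the phenyl member's, is itself a reaction energy: that of a formal exchange, the 2-fluorophenyl member's reaction run forwards and the phenyl member's run backwards.

The phenyl member's reaction energy shifts by -5.2 kcal/mol between B3LYP-D3(BJ)/def2-SVP and ωB97M-V/def2-TZVP; the 2-fluorophenyl member's shifts by -6.6 kcal/mol: the difference goes from -0.1 kcal/mol to -1.5 kcal/mol, a change of 1.4 kcal/mol.

From 325 reactions of this class 434 pairs were formed and counted: signs aside, the median is 6.5 kcal/mol for a reaction energy's shift and 0.5 kcal/mol for a difference's change, and 1.1 kcal/mol bounds the change in eight pairs out of ten; a lower member can be named at B3LYP-D3(BJ)/def2-SVP in 229 pairs: at ωB97M-V/def2-TZVP the same member is lower in 199, the other in 6, and the call is too close in 24; this pair was itself counted for the class.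

Given a further pair from this class, take the difference as it stands at B3LYP-D3(BJ)/def2-SVP and use that value at ωB97M-V/def2-TZVP: eight pairs out of ten stay within 1.1 kcal/mol; in 199 of the 229 ranked pairs the lower member stays the same; for a single reaction energy the median shift is 6.5 kcal/mol: at least twice a difference's 0.5 kcal/mol; the 1.1 kcal/mol reflects how the differences scatter, not how accurate either level is.

This pair's own difference changes by 1.4 kcal/mol between the two settings, outside the rule's 1.1 kcal/mol; at B3LYP-D3(BJ)/def2-SVP no lower member can be named, while at ωB97M-V/def2-TZVP the 2-fluorophenyl member lies lower.

How often such an estimate holds was counted on some computed cases of the class; for further cases it may hold less often.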